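At the reactant end of the path, before any bond has started to change, one molecule stands alone, and the step that starts from it is drawn as `O=C(c1cc[c:3]([N+:5]#[C-:2])cc1)C(F)(F)F>>O=C(c1cc[c:3]([C:2]#[N:5])cc1)C(F)(F)F`. The step drawn here, read from left to right, is a rearrangement of an isocyanide to a nitrile.

The reactant is a benzene ring with two substituents in para positions. One of them is the isocyano group, attached through N5 to the ring carbon C3. N5 carries a formal positive charge and is triply bonded to the terminal carbon C2, which carries a formal negative charge and has no other neighbour. The second substituent is a trifluoroacetyl group: a ketone carbonyl joined to the ring on one side and to a trifluoromethyl group on the other. The two ring carbons next to C3 each bear a hydrogen atom, and C3 itself bears none. Its three neighbours are these two ring carbons and N5.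

In the product, C3 has the same two ring carbons as neighbours, and its third neighbour is C2. C2 is now the inner atom of a cyano group and N5 is the terminal atom of that group, with no formal charge on either. Reading the two drawings against each other gives the bonds that change: C3-N5 breaks and C3-C2 forms. One bond forms and one breaks, and C3 is the atom common to both. The triple bond between the two atoms of the group is drawn on both sides of the arrow, and these two atoms have exchanged places relative to the ring. The benzene ring, the carbonyl and the trifluoromethyl group are drawn alike on both sides, and the trifluoroacetyl group stays para to C3. Reactant and product hold the same atoms, and the step has one molecule on each side. The reacting atoms are C3, C2 and N5. C3 is a ring carbon flanked by two ring carbons that each bear a hydrogen atom, and C2 and N5 carry no substituent of their own.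

How far a bond has come means the share that it has made of its change in Wiberg bond order between the path's two ends; energies are electronic, at B3LYP-D3(BJ)/def2-SVP, in the gas phase, counted from the minimum at the reactant end of the path. This step's barrier is 42.6 kcal/mol and its reaction energy -18.5 kcal/mol. At the saddle point C3-C2 measures 1.65 Å (bond order 0.67) and C3-N5 measures 1.76 Å (bond order 0.47). On the mean the two forming and breaking bonds have come 59% of their way at the saddle point; the 195 steps of its class computed alike show a median of 61%, eight of ten between 53% and 62%: this step lies inside that span. Beside two other classes computed alike, from the most downhill on, each with its median reaction energy and the median of how far the bonds have come at its saddle points: 166 steps of the kind an intramolecular Diels-Alder reaction: -36.3 kcal/mol, 35%; this step's own class, 195 steps: -19.3 kcal/mol, 61%; 44 steps of the kind a loss of carbon dioxide from a 1,3,4-oxathiazol-2-one to a nitrile sulfide: +8.6 kcal/mol, 62%. In this step's class the bonds have come within 8 points of the class's median in eight of ten or more of the steps: so much to allow for on a next step of the class.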